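`COC(=O)[C:10]1=[C:3](c2ccc(Cl)cc2)[N:4](C)[C:7](=[O:2])[C:6]1=[O:5]`

I start with what is drawn. C10 carries the ester group. C3 carries a chlorophenyl ring and is double-bonded to C10. N4 carries a methyl group and is bonded to C3 and C7. C7 bears O2 and C6 bears O5, so two carbonyl carbons sit side by side. C6 is also bonded to C10. The ring of the reactant has five atoms. Now I write the step down: `COC(=O)[C:10]1=[C:3](c2ccc(Cl)cc2)[N:4](C)[C:7](=[O:2])[C:6]1=[O:5]>>COC(=O)[C:10](/[C:3](c1ccc(Cl)cc1)=[N:4]/C)=[C:6]=[O:5].[C-:7]#[O+:2]`. As drawn, from left to right, this step is a loss of carbon monoxide from a pyrrole-2,3-dione to an imidoylketene.

I count what must go. Two bonds break: N4-C7 and C7-C6. C7 leaves with O2 as carbon monoxide, and C7-O2 rises to a triple bond. N4-C3 rises to a double bond. C10-C3 drops to a single bond. C6-C10 rises to a double bond, and C6 becomes the central carbon of the ketene. That is my bookkeeping, and I commit to it.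

Next I take up the forecaster's reasoning, made from the structures alone. The forecaster reasoned that C7-C6 would be the weak bond between two carbonyl carbons. It thought N4-C7 would have amide character that the lone pair on N4 would have to give up. So C7-C6 should stretch first. The forecaster expected N4 to release C7 only once C6 had gained ketene character. That would make a path in two stages around a single saddle. The forecaster judged that the transition state would stand midway along the reaction, in a central position. It reasoned that the weak bond would lower the cost of the barrier.

Enough reading. I need an energy scale now. The level is B3LYP-D3(BJ)/def2-SVP in the gas phase and the energies are given in electronic energy, unless something else is named; a barrier is counted from the minimum at the reactant end of the path. I also need a measure for the bonds. Bond orders are Wiberg bond orders in the IAO basis and charges are IAO charges.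

In the calculation I watch N4-C7 and C7-C6 on the climb. 24% into the stretch of the path in which the bonds change, the electronic energy at B3LYP-D3(BJ)/def2-SVP in the gas phase stands at 31.3 kcal/mol above the minimum at the reactant end of the path; N4-C7 is 1.67 Å long (bond order 0.76), C7-C6 is 1.90 Å long (0.63).

Do these two bonds change one after the other? The blind forecast that C7-C6 would change before N4-C7 along the path stays open: the calculation does not settle it.

What shape does the path take? The forecast that the path would run in two stages does not hold: the path runs in one stage.

Where does the transition state lie? The transition state lies at 55% of the stretch of the path in which the bonds change. The blind forecast that the transition state would be central does not hold: judged by how far the bond changes have come, the transition state is late.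

I look again at N4-C7 and C7-C6 there. 55% into the stretch of the path in which the bonds change, the electronic energy at B3LYP-D3(BJ)/def2-SVP in the gas phase stands at 45.8 kcal/mol above the minimum at the reactant end of the path; N4-C7 is 2.11 Å long (bond order 0.30), C7-C6 is 2.27 Å long (0.24).

The point at 55% of that stretch is not the path's end: its energy stands 9.6 kcal/mol above the minimum at the product end of the path. The calculation gives a 36.2 kcal/mol reaction energy in electronic energy between the minima at the two ends of the path at B3LYP-D3(BJ)/def2-SVP in the gas phase.

How high is the barrier? The path carries a barrier of 45.8 kcal/mol in electronic energy above the minimum at the reactant end of the path at B3LYP-D3(BJ)/def2-SVP in the gas phase. Beside it stands a barrier of 42.6 kcal/mol in electronic energy above the minimum at the reactant end of the path at ωB97M-V/def2-TZVP//B3LYP-D3(BJ)/def2-SVP in the gas phase.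

On the height of the climb, the blind forecast of 33.0 kcal/mol for the barrier in electronic energy above the minimum at the reactant end of the path at B3LYP-D3(BJ)/def2-SVP in the gas phase was 12.8 kcal/mol too low. With the geometries unchanged, a better level, ωB97M-V/def2-TZVP, gives this step a reaction energy of +26.5 kcal/mol.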